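`[CH:7]#[N+:9][CH2-:8].CC(=O)OC[C:6]#[C:3]C`

Which bonds have to be made and which broken among C3, C6, C7, C8 and N9? Read the two sides of the reaction as drawn: `[CH:7]#[N+:9][CH2-:8].CC(=O)OC[C:6]#[C:3]C>>CC(=O)OC[C:6]1=[C:3](C)[CH:7]=[N:9][CH2:8]1`. As drawn, from left to right, this step is a 1,3-dipolar cycloaddition of a nitrile ylide to an alkyne. Two bonds have to be made, C7-C3 and C8-C6, and no bond breaks outright as drawn.

What is the first molecule? It is `[CH:7]#[N+:9][CH2-:8]`, the nitrile ylide, a chain of three heavy atoms with N9 in the middle. C7 at one end carries one hydrogen and a triple bond to N9, and N9 bears the formal positive charge. C8 at the other end is a methylene carbon with the formal negative charge, held to N9 by a single bond.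

And the second molecule? It is `CC(=O)OC[C:6]#[C:3]C`, the alkyne, with its triple bond between C3 and C6 inside the chain. C3 carries a methyl group. C6 carries a methylene carbon, and that methylene is attached through oxygen to an acetate ester group. Neither alkyne carbon bears a hydrogen. The ester group and the methyl group on C3 stand outside the bonds that change.

Which end of the ylide goes to which alkyne carbon? As drawn, C7 bonds to C3, the carbon with the methyl group, and C8 bonds to C6, the carbon with the ester-bearing methylene.

Now look at the product, `CC(=O)OC[C:6]1=[C:3](C)[CH:7]=[N:9][CH2:8]1`. What is new in it is a five-membered ring with one nitrogen and four carbons. Inside that ring you find a double bond between C3 and C6 and another between C7 and N9, and the formal charges are gone.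

Counted from the separated molecules: electronic energies, gas phase, geometries from B3LYP-D3(BJ)/def2-SVP throughout. At B3LYP/def2-SVP this step's barrier is 13.0 kcal/mol, at B3LYP-D3(BJ)/def2-SVP 7.1 kcal/mol: a move by -5.9 kcal/mol. Of its class 50 steps are computed alike: for them that move has a median of -6.4 kcal/mol, and eight of ten lie between -11.5 kcal/mol and -5.5 kcal/mol: this step lies inside that span. What to allow for on a next step of this class computed alike: 5.1 kcal/mol around the barrier at B3LYP/def2-SVP with the class's median added, as in eight of ten or more of these steps. For this step too the sum came within the allowance: 6.6 kcal/mol, 0.5 kcal/mol from its barrier at B3LYP-D3(BJ)/def2-SVP; with nothing added the two barriers lie 5.9 kcal/mol apart; this step is one of the 50 steps counted.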